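Which bonds are made and broken in `COC[C:9](=[CH2:5])[N-:4][N+:7]#[C:6]C>>COC[C:9]1=[N:4][N:7]=[C:6](C)[CH2:5]1`, and how does the barrier of this step stand among the steps of its class? As drawn, from left to right, this step is a 1,5-electrocyclisation of an N-vinyl nitrile imine.

One bond has to be made, C6-C5, and no bond is broken outright. Three bonds change their drawn order: C6-N7 drops to a double bond, C9-C5 drops to a single bond, and N4-C9 rises to a double bond.

The reactant is an open chain of five reacting atoms, running C5, C9, N4, N7, C6. C5 is a terminal methylene, joined to C9 by a double bond and bearing two hydrogens. C9 carries the methoxymethyl group, which stands outside the chain, and is joined to N4 by a single bond. N4 bears the formal negative charge and is joined to N7 by a single bond. N7 bears the formal positive charge and is joined to C6 by a triple bond. C6 carries a methyl group and bears no hydrogen. The two ends of the chain are thus C5 and C6, a methylene carbon at one end and a methyl-bearing carbon at the other, so a bond between them closes a ring.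

The product `COC[C:9]1=[N:4][N:7]=[C:6](C)[CH2:5]1` is that new five-membered ring, made up of three carbons and two adjacent nitrogens, and it carries no formal charges. C5 is now a ring methylene between C9 and C6, and the methoxymethyl group on C9 and the methyl group on C6 stay in place.

The geometries come from B3LYP-D3(BJ)/def2-SVP; the barriers, electronic energies in the gas phase, count from the reactant at its lowest located minimum. At B3LYP/def2-SVP this step's barrier is 18.7 kcal/mol, at B3LYP-D3(BJ)/def2-SVP 17.4 kcal/mol: a move by -1.3 kcal/mol. The 99 steps of its class computed alike show -1.5 kcal/mol in the median for that change, eight of ten between -2.0 kcal/mol and -0.7 kcal/mol: this step lies inside that span. What to allow for on a next step of this class computed alike: 0.8 kcal/mol around the barrier at B3LYP/def2-SVP with the class's median added, as in eight of ten or more of these steps. For this step too the sum came within the allowance: 17.2 kcal/mol, 0.2 kcal/mol from its barrier at B3LYP-D3(BJ)/def2-SVP; without the median added the miss is 1.3 kcal/mol; this step is itself among the 99 steps counted.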